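Which number is "the barrier" of this step: `CC(C)(C)OC(N[C@@H](/[CH:2]=[N:5]\c1ccc(cc1)F)CC(C)(C)C)=O.C1C[N:9]([C:11]2CCCC[CH:3]=2)[C@H]([C:7](=O)[OH:6])C1>>[C@@H]1(/[N+:9](CCC1)=[C:11]1\[C@H:3](CCCC1)[C@@H:2]([C@@H](CC(C)(C)C)NC(=O)OC(C)(C)C)[NH:5]c1ccc(F)cc1)[C:7](=O)[O-:6]`?

Begin with the bonds. C2-C3 forms, joining the imine carbon C2 to the enamine carbon C3. N5-H6 forms and H6-O6 breaks, so the acid hydrogen H6 of the carboxylic acid sits on the imine nitrogen N5 in the product. C11-C3 becomes single, N9-C11 rises to a double bond, and C2-N5 turns into a single bond. The product carries a positive charge on N9 and a negative charge on O6. The enamine partner holds a five-membered ring and a six-membered ring.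

The drawing shows an addition of a proline enamine to an imine.

Three questions are open. How high is the saddle point? What does the kind of energy do to that figure? And from where is it counted?

For what follows, the zero is the separate molecules, in gas-phase electronic energy, save where noted. OrbMol v2 (a neural network potential) supplied the coordinates and energies.

In this setting the step has a barrier of 7.0 kcal/mol, in electronic energy, above the separated molecules. The path was traced from one initial conformer.

Now take the kind of energy. The barrier measured from the isolated molecules rises by 18.2 kcal/mol when free energy (Grimme's treatment of low modes, 1 atm and 298 K) is used instead of electronic energy. The step then has a barrier of 25.2 kcal/mol, in free energy, above the separated molecules. Low modes after Grimme means that each vibration's entropy is placed between that of a harmonic oscillator and that of a free rotor, nearer the rotor the softer the vibration, while zero-point energy and enthalpy stay harmonic.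

Next, the zero of the count. Two partners offer two zeros, and the second one gives a barrier of 20.2 kcal/mol, in electronic energy, above the two partners' complex. Put as a gap, counting from the two partners' complex instead of the separated molecules puts 13.2 kcal/mol on the electronic barrier. In free energy, that second zero gives a barrier of 21.7 kcal/mol, in free energy, above the partners' complex.

This step has a reaction energy of -6.2 kcal/mol, in electronic energy, from the first minimum to the last (a count that starts at the reactant complex). The potential was fitted to ωB97M-V in def2-TZVPD. To agree with DFT on steps of this kind, the energy of the saddle point was lowered by three tenths of a kcal/mol. The electronic energies hold no zero-point energy, and a hydrogen moves in this step. A hydrogen bond that is not drawn joins a hydrogen on nitrogen of the substrate to a carbonyl oxygen of the cyclohexanone proline enamine at the end.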